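`CC(C)(C)[C:7](/[CH:1]=[C:8](/C)[O:3][CH:4]=O)=[O:6]`

The tert-butyl group sits on C7, and C7 also carries the carbonyl oxygen O6. The methyl group sits on C8, and C8 also carries O3. Between them stands C1, a carbon with one hydrogen, joined to C7 by a single bond and to C8 by a double bond. O3 bears the formyl group, whose carbon is C4. On the left of the arrow, then, one oxygen is a ketone oxygen and the other is the ester oxygen of an enol. With labels on the reacting atoms, the step is drawn as `CC(C)(C)[C:7](/[CH:1]=[C:8](/C)[O:3][CH:4]=O)=[O:6]>>CC(C)(C)/[C:7](=[CH:1]/[C:8](C)=[O:3])[O:6][CH:4]=O`.

As drawn, from left to right, this step is a 1,5-shift of an acyl group between the two oxygens of an enol ester of a 1,3-dicarbonyl compound.

What can be read from that drawing? On the right of the arrow the formyl group sits on O6, and the tert-butyl group and the methyl group have stayed where they were. At C4, O6-C4 forms and O3-C4 breaks. Along the backbone, C7-C1 rises to a double bond and C8-O3 rises to a double bond. O6-C7 drops to a single bond, and C1-C8 drops to a single bond. The drawing lists these changes and stops there. It gives no height for the climb and no sequence for the bonds at C4, and those are the things a careful reader has to ask about.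

What might the structures alone lead one to guess? The forecaster reasoned that the formyl carbon C4 would be a good electrophile and easy for O6 to attack. It also reasoned that O3 would be a good leaving oxygen inside a conjugated system able to absorb charge. The forecaster expected O6-C4 to form first and O3-C4 to break only then. That sequence would give a single transition state on a path with two recognisable stages. The forecaster concluded that a step close to thermoneutral with a well-sized ring should have a central transition state. The forecaster argued that the barrier should stay well below what an intermolecular transesterification would need.

Each of these claims needs a number behind it before anyone may lean on it. The level is B3LYP-D3(BJ)/def2-SVP in the gas phase and the energies are given in electronic energy, unless something else is named; a barrier is counted from the minimum at the reactant end of the path. Bond orders are Wiberg bond orders in the IAO basis and charges are IAO charges.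

What has to be watched are the two bonds at C4, by their distance and by their bond order. Where do they stand near the start of the stretch in which the bonds change? At 1% of the stretch of the path in which the bonds change the electronic energy at B3LYP-D3(BJ)/def2-SVP in the gas phase is 1.9 kcal/mol above the minimum at the reactant end of the path, with O6-C4 at 2.35 Å (bond order 0.07), O3-C4 at 1.39 Å (0.95).

The next thing to locate is the summit of the path, since a summit can lie anywhere along the change. The transition state comes at 53% of the stretch of the path in which the bonds change. What do the two bonds at C4 look like up there? At 53% of the stretch of the path in which the bonds change the electronic energy at B3LYP-D3(BJ)/def2-SVP in the gas phase is 10.4 kcal/mol above the minimum at the reactant end of the path, with O6-C4 at 1.67 Å (bond order 0.54), O3-C4 at 1.67 Å (0.54). The point at 53% of that stretch is not the path's end: its energy stands 10.8 kcal/mol above the minimum at the product end of the path. The calculation gives a reaction energy of -0.4 kcal/mol in electronic energy between the minima at the two ends of the path at B3LYP-D3(BJ)/def2-SVP in the gas phase.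

What, strictly, is the barrier of this step? The step carries a 10.4 kcal/mol barrier in electronic energy above the minimum at the reactant end of the path at B3LYP-D3(BJ)/def2-SVP in the gas phase. Beside it stands an 11.6 kcal/mol barrier in electronic energy above the minimum at the reactant end of the path at ωB97M-V/def2-TZVP//B3LYP-D3(BJ)/def2-SVP in the gas phase. Taking the height next, the blind forecast of 23.0 kcal/mol for the barrier in electronic energy above the minimum at the reactant end of the path at B3LYP-D3(BJ)/def2-SVP in the gas phase lies 12.6 kcal/mol over the calculated value.

Does the summit stand in the middle of the change, or off to one side? The blind forecast that the transition state would be central holds: judged by how far the bond changes have come, the transition state is central.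

Do the two bonds at C4 change one after the other, or in a single movement? The fair test is where each of them reaches the middle of its own change. O6-C4 reaches half of its change at 52% of the stretch of the path in which the bonds change, and O3-C4 reaches half of its change at 54% of that stretch. At the transition state, O6-C4 and O3-C4 are about equally far along. As for the sequence, the blind forecast that O6-C4 would change before O3-C4 along the path stays open: the calculation does not settle it.

One question remains: how many stages does the whole path have? The forecast that the path would run in two stages does not hold: the path runs in one stage.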